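Bonds to make and break, read off `C[N+:8](C)(C)[N-:6][C:2](=[O:1])[c:5]1ccc(C#N)cc1>>C[N:8](C)C.N#Cc1cc[c:5]([N:6]=[C:2]=[O:1])cc1`: C5-N6 forms, C5-C2 breaks, N6-N8 breaks. As drawn, from left to right, this step is a Curtius-type rearrangement of an N-acyl aminimide, the carbon group passing from the acyl carbon to nitrogen as the tertiary amine leaves.

Left side, one molecule: `C[N+:8](C)(C)[N-:6][C:2](=[O:1])[c:5]1ccc(C#N)cc1`. N8 carries three methyl groups and the formal plus charge, and it has a bond to N6. N6 carries the formal minus charge and has two partners, N8 and the acyl carbon C2. C2 has O1 on a double bond and, as its third partner, C5, a carbon of a benzene ring. Note for later: the ring's other substituent is a cyano group, para to C5. The plus and minus charges sit on adjacent atoms, and the molecule is neutral overall.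

Right side, two separate molecules. `C[N:8](C)C` is trimethylamine: N8 with its three methyl groups, uncharged, three bonds in all. `N#Cc1cc[c:5]([N:6]=[C:2]=[O:1])cc1` is an aryl isocyanate, also uncharged, and its isocyanate group hangs on the ring through N6. The chain N6, C2, O1 is a run of two double bonds, and C2-N6 rises to a double bond. C2 ends up with two partners, N6 and O1, and has no bond to the ring. N6 has two partners here too, with C5 in the place of N8. At C5 the exchange runs the other way round: N6 stands where C2 stood.

Both levels are run on one set of geometries, from B3LYP-D3(BJ)/def2-SVP; a reaction energy is the difference between the separate, relaxed molecules of the two sides; the energies are electronic, in the gas phase. The reaction energy of this step is -14.6 kcal/mol at M06-2X/def2-TZVP, -13.5 kcal/mol at ωB97M-V/def2-TZVP: a shift of +1.1 kcal/mol. Over 33 counted steps of this class, the median shift is +1.1 kcal/mol and eight of ten fall between +0.7 kcal/mol and +1.3 kcal/mol; among those counted, this step lies inside that span. Given a further step of the class, its reaction energy at M06-2X/def2-TZVP plus 1.1 kcal/mol stands for the one at ωB97M-V/def2-TZVP; 0.4 kcal/mol is the margin (how far that span reaches from its median); that margin is on the change of level alone. On this step -14.6 kcal/mol plus 1.1 kcal/mol gives -13.5 kcal/mol, which is the value computed at ωB97M-V/def2-TZVP to the tenth; taken over unchanged, the value at M06-2X/def2-TZVP would lie 1.1 kcal/mol from the one at ωB97M-V/def2-TZVP.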